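What barrier does each of three levels of theory give for the step `N#CC[Se:6]CC#N.C[C:2](=[O:8])[O:4][OH:9]>>N#CC[Se:6](CC#N)=[O:9].C[C:2]([OH:8])=[O:4]`, when all three are applied to one set of structures?

Se6-O9 forms and H9-O8 forms, while O9-H9 breaks and O9-O4 breaks. Se6 carries two methylene groups, each bearing a cyano group, and stays bonded to both of them throughout. O9 leaves O4 and ends on Se6 as a doubly bonded oxygen, and H9 passes from O9 to O8. At C2, C2-O8 drops to a single bond and O4-C2 rises to a double bond. The step drawn here, read from left to right, is an oxidation of a selenide to the selenoxide by a peracid.

The saddle point and the minima on both sides were optimised at B3LYP-D3(BJ)/def2-SVP, the geometry's own level. The other two levels, M06-2X/def2-TZVP and PBE0-D3(BJ)/def2-TZVP, are single points on those geometries. Two questions are open. How high is the barrier of this one saddle point at each level? And by how much does each single-point barrier differ from the barrier at the geometry's own level?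

What follows is electronic energy at B3LYP-D3(BJ)/def2-SVP in the gas phase, with each barrier counted from the separated molecules, wherever nothing else is named. The starting value for the step is a 9.2 kcal/mol barrier in electronic energy above the separated molecules at B3LYP-D3(BJ)/def2-SVP in the gas phase. The first single point yields a 23.5 kcal/mol barrier in electronic energy above the separated molecules at M06-2X/def2-TZVP//B3LYP-D3(BJ)/def2-SVP in the gas phase. The second single point yields a 12.8 kcal/mol barrier in electronic energy above the separated molecules at PBE0-D3(BJ)/def2-TZVP//B3LYP-D3(BJ)/def2-SVP in the gas phase.

Now the two sides of the equation, with the selenide and the peracid on the left and the selenoxide and acetic acid on the right. The optimised minima give a reaction energy of -22.8 kcal/mol in electronic energy between the separate, relaxed molecules of the two sides at B3LYP-D3(BJ)/def2-SVP in the gas phase. The first single point yields a reaction energy of -27.3 kcal/mol in electronic energy between the separate, relaxed molecules of the two sides at M06-2X/def2-TZVP//B3LYP-D3(BJ)/def2-SVP in the gas phase. The second single point yields a reaction energy of -28.9 kcal/mol in electronic energy between the separate, relaxed molecules of the two sides at PBE0-D3(BJ)/def2-TZVP//B3LYP-D3(BJ)/def2-SVP in the gas phase.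

The second question remains, and the single points come in the same order as above. For the first of them, from B3LYP-D3(BJ)/def2-SVP to M06-2X/def2-TZVP//B3LYP-D3(BJ)/def2-SVP the barrier, counted from the separated molecules, rises by 14.3 kcal/mol; both barriers are in electronic energy in the gas phase. For the second, from B3LYP-D3(BJ)/def2-SVP to PBE0-D3(BJ)/def2-TZVP//B3LYP-D3(BJ)/def2-SVP the barrier, counted from the separated molecules, rises by 3.6 kcal/mol; both barriers are in electronic energy in the gas phase. Outside that comparison, ωB97M-V/def2-TZVP, which benchmarks usually find more accurate, gives this step a barrier of 21.0 kcal/mol on the same geometries.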